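The reaction as drawn is `C[C:8](=[O:9])[CH:4]=[C:1]=[O:5].CC(C)[C:3]#[CH:10]>>CC(C)[c:3]1[o:9][c:8](C)[cH:4][c:1](=[O:5])[cH:10]1`. The step drawn here, read from left to right, is a [4+2] cycloaddition of an alpha-oxoketene with an alkyne to a 4H-pyran-4-one. Two bonds have to be made, O9-C3 and C1-C10, and the drawing breaks none: the carbonyl oxygen O9 of one molecule joins an alkyne carbon, and the ketene carbon C1 joins the other alkyne carbon. In the alpha-oxoketene `C[C:8](=[O:9])[CH:4]=[C:1]=[O:5]`, C8 carries a methyl group and O9, C4 carries one hydrogen and links C8 to C1, and C1 is doubly bonded to both C4 and O5. In the alkyne `[CH:10]#[C:3]C(C)C`, a triple bond joins C3 and C10; C3 carries an isopropyl group and C10 carries a hydrogen. On the way to the product, O9-C8 drops to a single bond, C4-C1 drops to a single bond, C8-C4 rises to a double bond, and C3-C10 becomes a double bond. The product `C[c:8]1[cH:4][c:1](=[O:5])[cH:10][c:3](C(C)C)[o:9]1` is a six-membered ring of O9, C3, C10, C1, C4 and C8, with O5 outside the ring on C1. As its zero a barrier has the separated molecules; all barriers rest on electronic energies from B3LYP-D3(BJ)/def2-SVP; every structure stays as optimised in the gas phase; a solvent model changes the energy alone. This step's barrier stands at 11.2 kcal/mol in the gas phase and at 12.9 kcal/mol in a conductor-like polarizable continuum model of toluene, a shift of +1.7 kcal/mol with the change of medium. Taking the 277 counted steps of the class together, a median shift of +1.4 kcal/mol is found, and a span of +0.8 kcal/mol to +1.8 kcal/mol for eight of ten; this step belongs to those counted and lies within that span. Turning to a further step of this class, its barrier in the gas phase plus 1.4 kcal/mol stands for the one in the conductor-like model of toluene, plus or minus 0.6 kcal/mol, the span's greatest distance from the median; the margin takes up the spread of the shift: how near a continuum model comes to a real solvent is another matter. With this step's own numbers the rule reads 11.2 kcal/mol plus 1.4 kcal/mol, or 12.6 kcal/mol, beside 12.9 kcal/mol computed in the conductor-like model of toluene, so that 0.3 kcal/mol lies between the two, inside the margin; had nothing been added, 1.7 kcal/mol would lie between the two. With the geometries unchanged, a better level, ωB97M-V/def2-TZVP, gives this step a gas-phase barrier of 19.2 kcal/mol.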